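Problem as set: take the step `[H]/N=[C:4](\C)[CH2:7]O[C:2](=O)[NH2:9]>>O=[C:2]1O[CH2:7]1.[H]/N=[C:4](\C)[NH2:9]`, in which one reactant gives two products through a ring of four reacting atoms. How high is the barrier, and where between reactant and products does the transition state stand? On the convention: energies are given in electronic energy at B3LYP-D3/TZVP in the gas phase, unless something else is named, and a barrier is counted from the reactant as the data set optimised it on its own. The energies are the RGD1 data set's own, at B3LYP-D3/TZVP; the set assigned the saddle point to this reaction with a trained classifier and reports no path followed from it at a DFT level; bond orders and charges are ours, at B3LYP-D3(BJ)/def2-SVP on the data set's geometries.

Solution, working from the drawn structures. In the reactant `[H]/N=[C:4](\C)[CH2:7]O[C:2](=O)[NH2:9]` the methylene carbon C7 sits between the imine carbon C4 and the ester oxygen, and that oxygen carries the carbonyl carbon C2, which holds the amino nitrogen N9. In the products, `O=[C:2]1O[CH2:7]1` has C7, the oxygen and C2 in a three-membered ring, and `[H]/N=[C:4](\C)[NH2:9]` has N9 on C4. So four bonds change. C7-C2 forms and C4-N9 forms. C7-C4 breaks and C2-N9 breaks. The four atoms C2, N9, C4 and C7 make up the four-membered ring of the transition state, and two neighbours swap partners across it.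

What would one guess before seeing any number? The forecaster reasoned that the four atoms would have to take up a roughly square arrangement. It reasoned that N9 should be hard to dislodge from C2, since the forecaster thought it well bound there through donation into the carbonyl group. The forecaster also argued that the ester oxygen would be pinched into the small ring already at the transition state, and that the new carbon-carbon bond should form against the electron demand of the carbonyl group. Some help was expected from the two trigonal carbons, which the forecaster thought could accept partial bonding to a further neighbour. On balance the forecaster expected a very high barrier of the kind it associated with square exchanges of two single bonds.

For this case the calculation gives a barrier of 95.7 kcal/mol in electronic energy at B3LYP-D3/TZVP in the gas phase (above the reactant as the data set optimised it on its own). On the height, the blind forecast of 79.0 kcal/mol for the barrier in electronic energy at B3LYP-D3/TZVP in the gas phase (above the reactant as the data set optimised it on its own) came out 16.7 kcal/mol too low. The two sides of the step are separated by a reaction energy of 46.6 kcal/mol in electronic energy at B3LYP-D3/TZVP in the gas phase (between the molecules of the two sides, each as the data set optimised it on its own). For the back reaction the calculation gives a reverse barrier of 49.1 kcal/mol in electronic energy at B3LYP-D3/TZVP in the gas phase (above the separate products, each as the data set optimised it on its own).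

Next question: where does the methylene carbon sit between its two partners at the saddle point? The forecaster expected a fairly symmetric picture around C7, with the breaking bond stretched well past a normal length. It guessed that the forming bond to the acyl carbon would be somewhat the longer of the two, since the forecaster thought bond making at C2 should be less advanced than cleavage from C4.

The geometry found by the calculation has lengths of 1.99 Å for C7-C2 and 1.50 Å for C4-N9 and 2.33 Å for C7-C4 and 1.55 Å for C2-N9 at the transition state. For the forming carbon-carbon bond, the forecast of 2.15 Å for C7-C2 came out 0.16 Å too long. For the breaking one, the forecast of 2.05 Å for C7-C4 came out 0.28 Å too short.

How far has each bond come? A note on terms: by bond order is meant the Wiberg bond order in the IAO basis, by charge the IAO charge, at B3LYP-D3(BJ)/def2-SVP on the data set's geometries. Around C7, C7-C4 has made 73% of its change in bond order at the transition state, and C7-C2 has made 25% of its change in bond order. Around N9, C4-N9 has made 74% of its change in bond order, and C2-N9 has made 37% of its change in bond order. Comparing the two bonds at C7: C7-C4 is further along than C7-C2 at the transition state. Comparing the two bonds at N9: at the transition state, C2-N9 is less advanced than C4-N9. Averaged over the ring, the four forming and breaking bonds have made 52% of their change in bond order on average at the transition state, and the calculation assigns a synchronicity of 0.73 at the transition state. On the position asked for in the problem: the transition state is central.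

In short: a barrier of 95.7 kcal/mol in electronic energy at B3LYP-D3/TZVP in the gas phase (above the reactant as the data set optimised it on its own); a central transition state.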